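`CO[C@:6]12[CH:5]=[CH:11][C@H:3]([O:8][C:10]1=O)[CH:2]=[C:1]2C(F)(F)F>>CO[c:6]1[cH:5][cH:11][cH:3][cH:2][c:1]1C(F)(F)F.O=[C:10]=[O:8]`

`CO[C@@:6]12[CH:5]=[CH:11][C@@H:3]([O:8][C:10]1=O)[CH:2]=[C:1]2C>>CO[c:6]1[cH:5][cH:11][cH:3][cH:2][c:1]1C.O=[C:10]=[O:8]`

The two reactions shown share their class: either one, taken from left to right as drawn, is a retro-Diels-Alder loss of carbon dioxide from the bicyclic adduct of a 2-pyrone and an alkyne.

The trifluoromethyl member carries a trifluoromethyl group on C1 where the methyl member carries a methyl group, and this is the single change between the two structures. The left-hand side of each member is one bicyclic molecule: a six-membered carbon ring of C1, C2, C3, C11, C5 and C6, with double bonds at C1-C2 and C5-C11, bridged between C3 and C6 by O8 and the carbonyl carbon C10. C6 carries a methoxy group. The right-hand side of each member is two molecules: a benzene ring, with the methoxy group and the varied group on neighbouring carbons, and carbon dioxide, built from C10, its carbonyl oxygen and O8. Two bonds break, in both members: C6-C10 and C3-O8. No bond forms between atoms unconnected on the left-hand side. O8-C10 rises to a double bond. C6-C5, C6-C1, C11-C3 and C3-C2, drawn single on the left-hand side, gain double-bond character as bonds of the benzene ring, and C5-C11 and C1-C2, drawn double there, become bonds of that same ring. On the left-hand side the varied group stands on C1, an end of C1-C2 and C6-C1, next to C6, which loses C6-C10, and one atom further along the ring from C2, the neighbour of C3. On the right-hand side it stands on C1 of the benzene ring, next to the methoxy-bearing C6.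

A difference of 1.0 kcal/mol or less is too close to call; above that, the lower reaction energy is the more negative or less positive one; either member's reaction energy is a difference between the separate, relaxed molecules of the two sides: right-hand side less left-hand side; the reaction energies compared are electronic ones, for the gas phase; reactants and products keep the structures optimised at B3LYP-D3(BJ)/def2-SVP, at whichever level their energy is computed.

The trifluoromethyl member has a reaction energy of -53.8 kcal/mol at M06-2X/def2-TZVP, the methyl member one of -49.9 kcal/mol, so that the trifluoromethyl member lies 3.9 kcal/mol lower.

Taken at ωB97M-V/def2-TZVP, the reaction energy is -50.9 kcal/mol in the trifluoromethyl member's case and -47.2 kcal/mol in the methyl member's, so that the trifluoromethyl member lies 3.7 kcal/mol lower.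

Subtracting the trifluoromethyl member's reaction energy from the methyl member's gives the energy of a formal exchange: the methyl member's reaction forwards, the trifluoromethyl member's backwards.

From M06-2X/def2-TZVP to ωB97M-V/def2-TZVP, +2.9 kcal/mol is the shift of the trifluoromethyl member's reaction energy and +2.7 kcal/mol that of the methyl member's; the difference was +3.9 kcal/mol and becomes +3.7 kcal/mol: a change of 0.2 kcal/mol.

From 245 reactions of this class 326 pairs were formed and counted: one reaction energy shifts by 2.7 kcal/mol and a pair's difference by 0.2 kcal/mol (median sizes); in eight pairs out of ten the difference changes by 0.3 kcal/mol at most; for the 242 pairs that can be ranked at M06-2X/def2-TZVP, the ranking at ωB97M-V/def2-TZVP is the same in 228, reversed in none and too close to call in 14; this pair was itself counted.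

For one more pair from the class, no correction is applied: the difference at M06-2X/def2-TZVP is taken over at ωB97M-V/def2-TZVP, and eight times out of ten that misses by 0.3 kcal/mol or less; of the 242 ranked pairs the ranking survives in 228; one reaction energy alone shifts by 2.7 kcal/mol in the median, at least double the 0.2 kcal/mol of a difference; agreement between the two settings is counted; the accuracy of either level is a separate matter.

This pair: a change of 0.2 kcal/mol in the difference, within the 0.3 kcal/mol that covers eight pairs in ten; and the trifluoromethyl member keeps the lower reaction energy from M06-2X/def2-TZVP to ωB97M-V/def2-TZVP.

How often such an estimate holds was counted on some computed cases of the class; for further cases it may hold less often.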